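`C/[N:2]=[N+:9](\C)[N-:7]C(=O)C(F)(F)F.O=[N+]([O-])[CH:3]=[CH2:8]`

What has to happen to N2-C3, N7-C8, N2-N9 and C3-C8 in `C/[N:2]=[N+:9](\C)[N-:7]C(=O)C(F)(F)F.O=[N+]([O-])[CH:3]=[CH2:8]>>C[N:2]1[N:9](C)[N:7](C(=O)C(F)(F)F)[CH2:8][C@H:3]1[N+](=O)[O-]`?

The step drawn here, read from left to right, is a 1,3-dipolar cycloaddition of an azimine to an alkene.

What are the two molecules? The first, `C/[N:2]=[N+:9](\C)[N-:7]C(=O)C(F)(F)F`, is an open chain of three nitrogens, N2, N9 and N7. N2 carries a methyl group and is doubly bonded to N9. N9, the middle atom of the chain, carries the second methyl group and a formal positive charge. N7 carries a formal negative charge and a trifluoroacetyl group, attached through its carbonyl carbon. The second, `O=[N+]([O-])[CH:3]=[CH2:8]`, is nitroethene: C3 carries the nitro group and one hydrogen, C8 is the methylene end, and a double bond joins the two carbons.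

Which bonds change, and how? N2-C3 forms, joining one end of the nitrogen chain to the nitro-bearing carbon. N7-C8 forms, joining the other end of the chain to the methylene carbon. N2-N9 drops to a single bond, and C3-C8 drops to a single bond. Both of these atom pairs stay bonded, so two bonds form and none breaks.

What is new in the product? `C[N:2]1[N:9](C)[N:7](C(=O)C(F)(F)F)[CH2:8][C@H:3]1[N+](=O)[O-]` holds a five-membered ring of N2, N9, N7, C8 and C3, and the formal charges of the nitrogen chain are gone. C3 now bears the nitro group, one hydrogen, N2 and C8, and it is a stereocentre, drawn with one configuration. C8 is a ring methylene bonded to N7.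

Which transition state belongs to this step? It is the endo one.

Barriers from the complex of the two partners, in electronic energy, in the gas phase, on geometries optimised at B3LYP-D3(BJ)/def2-SVP. Counted from the separated molecules this step's barrier at B3LYP-D3(BJ)/def2-SVP is negative, -6.6 kcal/mol: the two first bind to a complex 14.8 kcal/mol below them, and the saddle point still lies below where they started; so the barriers here count from that complex. One caution: in a basis of this size each partner borrows the other's basis functions once the two are close, which lowers the complex and the transition state by a few kcal/mol against the separated molecules (basis-set superposition).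

This step's barrier is 8.2 kcal/mol at B3LYP-D3(BJ)/def2-SVP and 12.8 kcal/mol at ωB97M-V/def2-TZVP: it moves by +4.6 kcal/mol. Its class, 186 steps computed alike, has a median of +4.7 kcal/mol for that change, with eight of ten from +2.8 kcal/mol to +6.3 kcal/mol: this step lies inside that span. A next step of this class computed alike: its barrier at B3LYP-D3(BJ)/def2-SVP plus the class's median, give or take 1.9 kcal/mol, is what to expect at ωB97M-V/def2-TZVP: it held in eight of ten or more of these steps. For this step too the sum came within the allowance: 12.9 kcal/mol, 0.1 kcal/mol from its barrier at ωB97M-V/def2-TZVP; with nothing added the two barriers lie 4.6 kcal/mol apart; this step is one of the 186 steps counted.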